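Begin with what is drawn: `FC(F)[CH2:8][OH:9].FC(F)(F)[C:1](c1ccccn1)=[O:6]>>FC(F)[CH:8]=[O:9].FC(F)(F)[C@@H:1](c1ccccn1)[OH:6]`. On the left, C8 carries a difluoromethyl group, the hydroxyl oxygen O9 and H8, and O9 carries H9. Its partner has C1 doubly bonded to O6, with a trifluoromethyl group on one side and a pyridine ring on the other, joined through the ring carbon next to the nitrogen. Two bonds have to form, H8-C1 and H9-O6, and two have to break, H8-C8 and O9-H9. C8-O9 rises to a double bond, and C1-O6 drops to a single bond. The step drawn here, read from left to right, is an uncatalysed transfer of two hydrogens from an alcohol to a carbonyl group.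

What needs to be known here? How high is the saddle point between these two ends? Does one figure deserve the name barrier once the kind of energy is changed? What becomes of it at other levels on the same geometries? Before any figure is trusted, its terms must be fixed. The setting, unless another is named: electronic energy, ωB97M-V/def2-TZVP//B3LYP-D3(BJ)/def2-SVP, the gas phase, with a barrier measured from the separated molecules.

In those terms the saddle point stands at a barrier of 31.3 kcal/mol above the separated molecules, in electronic energy at ωB97M-V/def2-TZVP//B3LYP-D3(BJ)/def2-SVP in the gas phase. Does zero-point energy leave that figure standing? The calculation places the step at a barrier of 27.7 kcal/mol above the separated molecules, in electronic energy with zero-point energy at ωB97M-V/def2-TZVP//B3LYP-D3(BJ)/def2-SVP in the gas phase. What about enthalpy? The saddle point carries a barrier of 27.2 kcal/mol above the separated molecules, in enthalpy at ωB97M-V/def2-TZVP//B3LYP-D3(BJ)/def2-SVP in the gas phase. A sceptic asks next about free energy, and here the calculation finds a barrier of 40.3 kcal/mol above the separated molecules, in free energy (harmonic, 1 atm) at ωB97M-V/def2-TZVP//B3LYP-D3(BJ)/def2-SVP in the gas phase. The low modes deserve their own check, and that treatment yields a barrier of 41.6 kcal/mol above the separated molecules, in free energy (low modes after Grimme, 1 atm) at ωB97M-V/def2-TZVP//B3LYP-D3(BJ)/def2-SVP in the gas phase.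

One more choice hides inside a free energy. The standard state is the reference concentration of each dissolved species, the one at which its free energy is quoted. With that reference, the harmonic treatment arrives at a barrier of 38.4 kcal/mol above the separated molecules, in free energy (harmonic, 1 M) at ωB97M-V/def2-TZVP//B3LYP-D3(BJ)/def2-SVP in the gas phase. The low-mode treatment stands at a barrier of 39.7 kcal/mol above the separated molecules, in free energy (low modes after Grimme, 1 M) at ωB97M-V/def2-TZVP//B3LYP-D3(BJ)/def2-SVP in the gas phase.

Now keep the structures and ask the other question: what do other levels make of them? With the saddle point and the minima on both sides kept as optimised at B3LYP-D3(BJ)/def2-SVP, the barrier in electronic energy above the separated molecules in the gas phase comes to 21.1 kcal/mol at B3LYP-D3(BJ)/def2-SVP, 25.3 kcal/mol at PBE0-D3(BJ)/def2-TZVP, 24.7 kcal/mol at ωB97X-D/def2-SVP, 31.0 kcal/mol at ωB97X-D/def2-TZVP and 31.3 kcal/mol at ωB97M-V/def2-TZVP. How far does each stand from the level that supplied the geometries? Take them in turn. For the first, set against B3LYP-D3(BJ)/def2-SVP, PBE0-D3(BJ)/def2-TZVP//B3LYP-D3(BJ)/def2-SVP raises the barrier, counted from the separated molecules, by 4.2 kcal/mol; both barriers are in electronic energy in the gas phase. For the second, set against B3LYP-D3(BJ)/def2-SVP, ωB97X-D/def2-SVP//B3LYP-D3(BJ)/def2-SVP raises the barrier, counted from the separated molecules, by 3.6 kcal/mol; both barriers are in electronic energy in the gas phase. For the third, set against B3LYP-D3(BJ)/def2-SVP, ωB97X-D/def2-TZVP//B3LYP-D3(BJ)/def2-SVP raises the barrier, counted from the separated molecules, by 9.9 kcal/mol; both barriers are in electronic energy in the gas phase.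

One question remains: where does the step lead? The path closes with a reaction energy that comes to 6.3 kcal/mol between the minima at the two ends of the path, in electronic energy at B3LYP-D3(BJ)/def2-SVP in the gas phase. It also shows a reaction energy that comes to 4.4 kcal/mol between the minima at the two ends of the path, in electronic energy at ωB97M-V/def2-TZVP//B3LYP-D3(BJ)/def2-SVP in the gas phase.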